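`[Pd+:1]<-1([CH2:4][CH2:5]c2ccc(-c3cc(nc(c3)-c3ccc(cc3)C)-c3sccc3)o2)<-[n:2]2c(C3OCC([N:3]=31)(C)C)cccc2`

The organic partner is a substituted ethyl chain, held to Pd1 through its end carbon, C4, and you asked what becomes of it. Its other carbon, C5, carries H5 and a furan ring, and that furan leads on at its far side to a pyridine ring bearing a methylphenyl group and a thiophene ring. None of those outer rings touches the metal in the drawing, and they stay as they are across the step, with the change confined to Pd1, C4, C5 and H5. Here is the step: `[Pd+:1]<-1([CH2:4][CH2:5]c2ccc(-c3cc(nc(c3)-c3ccc(cc3)C)-c3sccc3)o2)<-[n:2]2c(C3OCC([N:3]=31)(C)C)cccc2>>[PdH+:1]<-1<-2(<-[N:3]3C(C)(C)COC=3c3[n:2]1cccc3)<-[CH:5](=[CH2:4]2)c1ccc(o1)-c1cc(nc(c1)-c1ccc(C)cc1)-c1sccc1`.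

What happens here is a beta-hydride elimination at cationic palladium. By the drawing, Pd1-H5 forms, and C5-H5 breaks; C5 joins Pd1 as part of the bound alkene. A neural network potential named OrbMol v2 gave both energies and geometries.

Now take the surroundings of the metal, one question at a time. What else sits on the metal? In the starting complex Pd1 bears a pyridine-oxazoline. Its pyridine ring supplies N2 and its other ring supplies N3, the two rings are bonded directly to each other, and the carbon beside N3 carries two methyl groups. Both nitrogens stay on Pd1 in the end structure. How do the marks around the metal read? An arrow shows a ligand atom that lends electrons to the metal, and arrows from neighbouring carbons stand together for one side-on hold. Is anything held at the start that the drawing omits? It is not drawn, but at the start H5 and C5 are already held by Pd1, an agostic contact. Which atoms face each other across the metal? On Pd1, C4 lies opposite N2 at the start and the former H5 opposite N3 at the end, and no rearranged form was examined. What charge does the system carry? The system carries one positive charge overall, with no counterion.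

With those answers in hand, walk through the three points, starting with the hydrogen in transit, first from the carbon side and then from the metal side. C5-H5 goes from 1.25 Å before the step to 1.71 Å in the transition structure. Pd1-H5 goes from 1.54 Å at the transition state to 1.51 Å after the step. Next comes the carbon framework on the metal, where the chain becomes an alkene. At the transition state C4-C5 is 1.41 Å; it is 1.48 Å before the step and 1.38 Å after the step. Before the step Pd1-C5 is 2.26 Å, at the saddle point 2.23 Å. Pd1-C4 is 2.07 Å at the saddle point, against 1.99 Å before the step and 2.16 Å after the step. Last, follow the two ligand nitrogens. Pd1-N2 is 2.18 Å before the step, 2.14 Å in the transition state and 2.10 Å after the step. At the transition state Pd1-N3 is 2.16 Å; it is 2.08 Å before the step and 2.22 Å after the step.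

That completes the shape, and the energies come next. OrbMol v2 aims to copy ωB97M-V/def2-TZVPD, and a small network taught at this level on like steps corrected its electronic energies. With that settled, here is the scale. The measure is gas-phase electronic energy, from the starting minimum. The step passes over a 2.5 kcal/mol barrier. The path was followed from a single starting conformer. The end minus the start comes to 0.7 kcal/mol, and the two count as level. In one direction, forward or back, the barrier is near the error of the method. Keep that in view whenever you quote these figures. Electronic energies hold no zero-point energy, and a hydrogen moves in this step. Finally, mark the limits of this walk. The remaining steps of the cycle were not computed.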